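`O=[S:1]1(=O)[CH2:2][CH:7]=[CH:8][CH:5]=[C:4](C(F)(F)F)[CH2:6]1>>O=[S:1]=O.FC(F)(F)[C:4](/[CH:5]=[CH:8]\[CH:7]=[CH2:2])=[CH2:6]`

`CO[C:4]1=[CH:5][CH:8]=[CH:7][CH2:2][S:1](=O)(=O)[CH2:6]1>>CO[C:4](/[CH:5]=[CH:8]\[CH:7]=[CH2:2])=[CH2:6].O=[S:1]=O`

Read from left to right, both reactions drawn here are of one class: each is a cheletropic loss of sulfur dioxide from a 2,7-dihydrothiepine 1,1-dioxide to a hexa-1,3,5-triene whose middle double bond is cis along the chain.

The trifluoromethyl member carries a trifluoromethyl group on C4 where the methoxy member carries a methoxy group, and the two structures are otherwise the same. Each reactant is a seven-membered ring of six carbons and one sulfur, and the sulfur bears two oxygens. Going round the ring, S1 is bonded to the methylene carbon C2, then come C7 and C8, joined by a double bond, then C5 and C4, joined by a double bond, then the methylene carbon C6, which closes the ring at S1. In both members C2-S1 and C6-S1 break, and no new bond forms between atoms that were apart. C7-C8 and C5-C4 each drop to a single bond, while C2-C7, C8-C5 and C4-C6 each rise to a double bond. The varied group stands on C4, which has no bond to sulfur and keeps its neighbours; C4 is next to C6, one of the two carbons that lose their bond to S1. The products are sulfur dioxide, holding S1 and its two oxygens, and an open chain of six carbons with methylene ends at C2 and C6, the varied group still on C4.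

The zero of both barriers is the reactant at its lowest located minimum; gaps of 1.0 kcal/mol or less are left uncalled; the numbers compared are electronic energies at B3LYP-D3(BJ)/def2-SVP; one set of geometries, from the gas phase, serves both media. The barriers in the gas phase are 20.7 kcal/mol for the trifluoromethyl member and 17.4 kcal/mol for the methoxy member; the gap is 3.3 kcal/mol, and the lower barrier is the methoxy member's. The trifluoromethyl member's barrier stands at 22.5 kcal/mol and the methoxy member's at 17.7 kcal/mol in a conductor-like polarizable continuum model of acetonitrile; between the two lies a gap of 4.8 kcal/mol, the methoxy member being the lower. Set against the gas phase, the conductor-like model of acetonitrile moves the trifluoromethyl member's barrier by +1.8 kcal/mol and the methoxy member's by +0.3 kcal/mol; the gap between the two, counted as the methoxy member's barrier less the trifluoromethyl member's, changes from -3.3 kcal/mol to -4.8 kcal/mol, by 1.5 kcal/mol. With 128 pairs of 92 reactions of this class counted, barriers move by 1.2 kcal/mol in the median, gaps by 0.3 kcal/mol, each taken without its sign; in eight of ten pairs the gap moves by 0.6 kcal/mol at most; where the gap is called in the gas phase, in 67 pairs, the order holds in the conductor-like model of acetonitrile in 61, turns in none and is too close to call in 6; this pair is among those counted. If a further pair of this class is in question, the gap in the gas phase carries over to the conductor-like model of acetonitrile as it is, within 0.6 kcal/mol in eight cases of ten; against a gap's 0.3 kcal/mol, a barrier's own median move is 1.2 kcal/mol: twice as much or more; these numbers are on the change of medium alone, not on how true the continuum model is. With 1.5 kcal/mol, the move of this pair's gap lies beyond the allowance of 0.6 kcal/mol; and the order stands: the lower barrier is the methoxy member's in the gas phase and in the conductor-like model of acetonitrile.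

How often such an estimate holds was counted on some computed cases of the class; for further cases it may hold less often.

On the same geometries the more reliable ωB97M-V/def2-TZVP gives gas-phase barriers of 37.5 kcal/mol for the trifluoromethyl member and 34.6 kcal/mol for the methoxy member.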